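`CC(=O)OC[c:3]1[n:9][n:2][n:7](-c2ccccc2)[n:5]1`

The bonds to ask about are C3-N9 and N7-N2, in the reaction `CC(=O)OC[c:3]1[n:9][n:2][n:7](-c2ccccc2)[n:5]1>>CC(=O)OC[C:3]#[N+:5][N-:7]c1ccccc1.[N:9]#[N:2]`.

As drawn, from left to right, this step is a loss of dinitrogen from a 2-substituted tetrazole to a nitrile imine.

What is the molecule on the left? It is a five-membered ring of one carbon and four nitrogens, running C3, N9, N2, N7, N5 and back to C3. The ring carbon C3 carries a methylene group, and that methylene group is tied through an oxygen to an acetyl group, which makes an acetate ester. N7 carries a phenyl ring. As drawn, the reactant has no formal charges.

Which bonds are gone on the right? C3-N9 breaks and N7-N2 breaks. The first of these joins N9 to the ring carbon; the second joins N2 to the nitrogen that bears the phenyl ring. N9 and N2 are ring neighbours, and the two cuts divide the ring into two molecules: a unit of two nitrogens, and a chain of C3, N5 and N7.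

Which bonds are new on the right? Each atom pair named here as bonded on the right is already a pair of neighbours in the ring, and the change lies in how the pairs are drawn. N9 and N2 form dinitrogen, held by a triple bond. In the other product, the nitrile imine, C3 is joined to N5 by a triple bond, and N5 is joined to N7 by a single bond. N5 bears a formal positive charge and N7 a formal negative charge.

The geometries come from B3LYP-D3(BJ)/def2-SVP and stay the same at both levels; reaction energies are differences between the separate, relaxed molecules of the two sides; all energies are electronic energies in the gas phase. At M06-2X/def2-TZVP this step's reaction energy is 16.3 kcal/mol; at ωB97M-V/def2-TZVP it is 19.7 kcal/mol: a shift of +3.4 kcal/mol. Within the class, over 274 counted steps, the same change of level shifts the reaction energy by +3.6 kcal/mol in the median, by +3.0 kcal/mol to +5.4 kcal/mol in eight of ten; this step, one of those counted, lies inside that span. With a further step of this class in hand, the class's rule gives its reaction energy at ωB97M-V/def2-TZVP as the one at M06-2X/def2-TZVP plus 3.6 kcal/mol, with a margin of 1.8 kcal/mol, that span's farthest reach from its median; the margin is on the shift between the two levels alone, not on how accurate either level is. On this step: 16.3 kcal/mol plus 3.6 kcal/mol gives 19.9 kcal/mol; the calculation at ωB97M-V/def2-TZVP has 19.7 kcal/mol; the difference, 0.2 kcal/mol, is inside the margin.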